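`C[Si](C)(C)O[C:8]1=[CH:3][C@@H:9](C)[S:4](=O)(=O)[CH2:1]1`

What does exchanging the group on C8 do to the step `C[Si](C)(C)O[C:8]1=[CH:3][C@@H:9](C)[S:4](=O)(=O)[CH2:1]1>>C[Si](C)(C)O[C:8](/[CH:3]=[CH:9]/C)=[CH2:1].O=[S:4]=O`, and to its transition state?

The single change is the group on C8: trimethylsiloxy in `C[Si](C)(C)O[C:8]1=[CH:3][C@@H:9](C)[S:4](=O)(=O)[CH2:1]1`, cyanomethyl in `C[C@H:9]1[CH:3]=[C:8](CC#N)[CH2:1][S:4]1(=O)=O`. Each reactant is a five-membered ring. In the step, C9-S4 and C1-S4 break and sulfur dioxide leaves; C3-C8 drops to a single bond, while C9-C3 and C8-C1 rise to double bonds, and an open diene remains. C8 keeps its neighbours throughout; it is bonded to C1, which loses its bond to S4, and C3 stands between it and C9. Two questions are open. How high is the barrier in each member? And which of the two breaking bonds differs between the two transition states?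

For the energies that answer this, unless something else is named, an energy here is an electronic energy at ωB97M-V/def2-TZVP on geometries from B3LYP-D3(BJ)/def2-SVP in the gas phase and a barrier is counted from the reactant at its lowest located minimum. In the calculation, going from the trimethylsiloxy member to the cyanomethyl member raises the barrier in electronic energy above the reactant at its lowest located minimum at ωB97M-V/def2-TZVP//B3LYP-D3(BJ)/def2-SVP in the gas phase by 3.3 kcal/mol, from 29.4 kcal/mol to 32.7 kcal/mol.

Now to the transition states, where charges are IAO charges and bond orders are Wiberg bond orders in the IAO basis, at B3LYP-D3(BJ)/def2-SVP. The inquiry starts at C1-S4, the bond on the atom joined to C8. How stretched is it in each member? In the optimised structures, C1-S4 at the transition state of the cyanomethyl member, 2.14 Å, is longer than that bond at the transition state of the trimethylsiloxy member, 2.05 Å. Turning to the carbon at that end of the bond, the charge on C1 at the transition state of the cyanomethyl member, -0.37 e, is more positive than that at the transition state of the trimethylsiloxy member, -0.41 e.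

Then comes C9-S4, with C3 between C9 and the group. How long is this bond? The trimethylsiloxy member has C9-S4 at 2.43 Å at the transition state of the trimethylsiloxy member; the cyanomethyl member has C9-S4 at 2.46 Å at the transition state of the cyanomethyl member. Inside each member, which of the two bonds has come further? At the transition state of the trimethylsiloxy member, C9-S4 is further along than C1-S4, and at the transition state of the cyanomethyl member, C9-S4 is further along than C1-S4. On the path as a whole, the transition state is central in both members. For the remaining two atoms of the breaking bonds, the two members are about the same in the charge on C9 and the charge on S4, all at the transition state.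

Where does the step end, once sulfur dioxide and the diene are apart? The reaction energy in electronic energy between the separate, relaxed molecules of the two sides at ωB97M-V/def2-TZVP//B3LYP-D3(BJ)/def2-SVP in the gas phase for the trimethylsiloxy member, 16.6 kcal/mol, and that for the cyanomethyl member, 16.1 kcal/mol, are about the same. The barrier also has a second value in each member: the barrier in electronic energy above the reactant at its lowest located minimum at B3LYP-D3(BJ)/def2-SVP in the gas phase for the cyanomethyl member, 19.3 kcal/mol, is higher than that for the trimethylsiloxy member, 15.1 kcal/mol.

Does the barrier go along with the C1-S4 distance at the transition state?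

In this pair the lower barrier in electronic energy above the reactant at its lowest located minimum at ωB97M-V/def2-TZVP//B3LYP-D3(BJ)/def2-SVP in the gas phase goes with the shorter C1-S4 distance at the transition state.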